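Which bonds have to be made and broken in `N#C[C:8]#[N+:1][N-:5][C:3]1=[C:9]([CH3:2])CCCC1>>N#C/[CH:8]=[N:1]/[N:5]=[C:3]1/CCCC[C:9]1=[CH2:2]`, and how does this step stand within its class?

The bond H2-C8 has to be made and the bond H2-C2 has to be broken.

The step drawn here, read from left to right, is a [1,6] shift of hydrogen from a methyl group, cis to the dipole on the far carbon of the vinyl group, to the nitrile carbon of an N-vinyl nitrile imine, giving an azine.

This shift is one of two rival steps of this nitrile imine, and this calculation does not show it to beat the other, ring closure to a 4H-pyrazole.

The reactant is built on a six-membered carbocycle with a double bond between the ring atoms C3 and C9. C9 carries a methyl group, whose carbon is C2 and whose three hydrogens include H2. C3 carries N5, and from N5 the chain runs through N1 to C8. C8 holds no hydrogen in the reactant; it bears a cyano group and is joined to N1 by a triple bond. N1 has a formal positive charge and N5 a formal negative charge.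

H2 passes from C2 to C8. C8 in the product bears the former H2 and the cyano group, and a double bond joins it to N1. C2 is left with two hydrogens and becomes a methylene end: C2-C9 rises to a double bond, which lies outside the ring. C9-C3 drops to a single bond, and C3-N5 rises to a double bond. The product is a neutral azine, in which a single bond joins N1 and N5 and each of these nitrogens has one double bond to carbon.

Each reaction energy is taken between the reactant and the product, each at its lowest located minimum; both levels are run on one set of geometries, from B3LYP-D3(BJ)/def2-SVP; the comparison is of electronic energies in the gas phase.

This step's reaction energy reads -15.6 kcal/mol at B3LYP-D3(BJ)/def2-SVP and -18.1 kcal/mol at B3LYP-D3(BJ)/def2-TZVP; that is a shift of -2.5 kcal/mol.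

In this class, with 99 steps counted, the median shift is -1.4 kcal/mol and eight of ten fall between -1.9 kcal/mol and -0.7 kcal/mol; this step is among those counted and lies under that span.

For a further step in this class, take 1.4 kcal/mol off the value at B3LYP-D3(BJ)/def2-SVP, and the result estimates that step's reaction energy at B3LYP-D3(BJ)/def2-TZVP; 0.7 kcal/mol is the margin, that span's farthest reach from its median; the margin tells how well the one level can stand in for the other in this class, not how accurate either is.

For this step the rule yields -15.6 kcal/mol less 1.4 kcal/mol, that is -17.0 kcal/mol; the value computed at B3LYP-D3(BJ)/def2-TZVP is -18.1 kcal/mol; the difference, 1.1 kcal/mol, is outside the margin; the rule aside, 2.5 kcal/mol separates the value at B3LYP-D3(BJ)/def2-SVP from the value at B3LYP-D3(BJ)/def2-TZVP. This step's reaction energy is better taken from ωB97M-V/def2-TZVP, which on the same geometries gives -26.0 kcal/mol.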